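Two bonds have to be made in `C=C[C:1]#[N+:9][O-:7].COC[CH:5]=[S:2]>>C=C[C:1]1=[N:9][O:7][C@H:5](COC)[S:2]1`, C1-S2 and O7-C5. C1-N9 drops to a double bond, and S2-C5 drops to a single bond. The product `C=C[C:1]1=[N:9][O:7][C@H:5](COC)[S:2]1` holds a ring of five atoms, in the sequence C1, N9, O7, C5, S2. The molecule `C=C[C:1]#[N+:9][O-:7]` brings C1, N9 and O7 to this ring, and `COC[CH:5]=[S:2]` brings C5 and S2. That second partner carries a methoxymethyl group on C5, an atom that gains a bond in this step. The other new bond, C1-S2, starts at S2, a neighbour of C5. In the reaction used for comparison, `C=CC#[N+][O-]` meets `C=S`, with hydrogen in that position, and gives `C=CC1=NOCS1`.

What does this one change do to the barrier? Does O7-C5, the bond at the changed atom, come along differently from C1-S2? Which reacting atoms take on a different charge, and does the change reach the end of the step?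

Unless something else is named, an energy here is an electronic energy at ωB97M-V/def2-TZVP on geometries from B3LYP-D3(BJ)/def2-SVP in the gas phase, and a barrier is counted from the separated molecules. In the calculation, going from the hydrogen member to the methoxymethyl member raises the barrier in electronic energy above the separated molecules at ωB97M-V/def2-TZVP//B3LYP-D3(BJ)/def2-SVP in the gas phase by 1.1 kcal/mol, from 1.0 kcal/mol to 2.1 kcal/mol.

The transition state of each member comes next, and the new bond at C5 is the place to begin. Bond orders are Wiberg bond orders in the IAO basis and charges are IAO charges, at B3LYP-D3(BJ)/def2-SVP. How far has O7-C5 come in each member, set against C1-S2? At the transition state of the hydrogen member, C1-S2 and O7-C5 are about equally far along, and at the transition state of the methoxymethyl member, C1-S2 and O7-C5 are about equally far along. Where on the path do these structures stand? Here, the transition state is early in both members. For several further quantities, the two members are about the same in the mean share of their change in bond order that the two forming bonds have made, the charge on C1, the charge on S2 and the synchronicity, all at the transition state.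

The charges on the two atoms of the new bond remain to be compared. C5 carries the change, and there the charge on C5 at the transition state of the hydrogen member, -0.32 e, is more negative than that at the transition state of the methoxymethyl member, -0.18 e. At the other end of that bond, the charge on O7 at the transition state of the hydrogen member, -0.28 e, is more positive than that at the transition state of the methoxymethyl member, -0.31 e.

Where the step ends is the last question. For the two ring closures, as computed, the reaction energy in electronic energy between the separate, relaxed molecules of the two sides at ωB97M-V/def2-TZVP//B3LYP-D3(BJ)/def2-SVP in the gas phase for the hydrogen member, -51.1 kcal/mol, and that for the methoxymethyl member, -50.9 kcal/mol, are about the same.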